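Read from `CC(=O)[N-:1][N+:4](C)=[CH2:8].CO[C:2]#[CH:6]>>CO[C:2]1=[CH:6][CH2:8][N:4](C)[N:1]1C(C)=O`, the bonds to make are C8-C6 and N1-C2, and what has to give way is one bond each out of the double C8-N4 and the triple C6-C2: C8-N4 drops to a single bond, and C6-C2 ends as a double bond. The step drawn here, read from left to right, is a 1,3-dipolar cycloaddition of an azomethine imine to an alkyne. The azomethine imine, `[CH2:8]=[N+:4](C)[N-:1]C(C)=O`, is a short chain of reacting atoms: C8 is a methylene end, doubly bonded to N4; N4 carries a methyl group and the formal positive charge and is singly bonded to N1; N1 carries the formal negative charge and an acetyl group. The alkyne, `[CH:6]#[C:2]OC`, is methoxyacetylene: C2 carries the methoxy group, and C6, the other end of the triple bond, carries one hydrogen. The product, `CO[C:2]1=[CH:6][CH2:8][N:4](C)[N:1]1C(C)=O`, is a neutral five-membered ring holding both nitrogens, with C6-C2 as its one ring double bond; C2 now bears the methoxy group and N1, and C8 is a ring methylene bonded to C6 and N4. The geometries come from B3LYP-D3(BJ)/def2-SVP; the barriers, electronic energies in the gas phase, count from the separated molecules. 5.3 kcal/mol at B3LYP-D3(BJ)/def2-SVP, 8.5 kcal/mol at B3LYP-D3(BJ)/def2-TZVP: this step's barrier moves by +3.2 kcal/mol between the two. In its class 392 steps are computed alike, median move +4.2 kcal/mol; the middle eight tenths reach from +3.2 kcal/mol to +5.2 kcal/mol: this step lies at the lower edge of that span. Take the barrier at B3LYP-D3(BJ)/def2-SVP of a next step computed alike and add the median of its class; the barrier at B3LYP-D3(BJ)/def2-TZVP should lie within 1.0 kcal/mol of that: eight of ten or more of the counted steps lay inside. With no median added, this step's two barriers, 5.3 kcal/mol and 8.5 kcal/mol, are 3.2 kcal/mol apart; the sum with the median, 9.5 kcal/mol, is 1.0 kcal/mol off, within the allowance. This step is one of the 392 steps counted.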